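Which bonds does the step below make and lose, and what margin belongs on a further step of its class? The reaction as drawn is `COC(OC)[C:2]#[N+:9][S-:8].FC(F)(F)[C:1]#[CH:7]>>COC(OC)[c:2]1[n:9][s:8][cH:7][c:1]1C(F)(F)F`. On the left, C2 bears a dimethoxymethyl group, a carbon holding two methoxy groups and one hydrogen; C1 bears the trifluoromethyl group; C7 bears one hydrogen; and S8 is terminal, bonded to N9 alone. The step drawn here, read from left to right, is a 1,3-dipolar cycloaddition of a nitrile sulfide to an alkyne. The nitrile sulfide `COC([C:2]#[N+:9][S-:8])OC` has a chain of C2, N9 and S8, with a triple bond between C2 and N9, a formal positive charge on N9 and a formal negative charge on S8. The alkyne `[CH:7]#[C:1]C(F)(F)F` has its triple bond between C1 and C7, and C7 is its terminal carbon. The product `COC(OC)[c:2]1[n:9][s:8][cH:7][c:1]1C(F)(F)F` is an isothiazole, a five-membered ring with no formal charges. Two bonds form: C2-C1 and S8-C7. No drawn bond is lost outright: C2-N9 and C1-C7, triple on the left, are ring bonds on the right. The dimethoxymethyl and trifluoromethyl groups stand on neighbouring ring atoms, C2 and C1, and the one ring hydrogen is on C7. Reaction energies are differences between the separate, relaxed molecules of the two sides; the comparison is of electronic energies in the gas phase; the geometries come from B3LYP-D3(BJ)/def2-SVP and stay the same at both levels. This step's reaction energy is -82.3 kcal/mol at B3LYP/def2-SVP and -90.6 kcal/mol at B3LYP-D3(BJ)/def2-SVP; the shift is -8.3 kcal/mol. In this class, with 396 steps counted, shifts run from -10.6 kcal/mol to -7.0 kcal/mol in eight cases of ten, with a median of -8.8 kcal/mol; among those counted, this step lies inside that span. For a further step in this class, take 8.8 kcal/mol off its reaction energy at B3LYP/def2-SVP to estimate the one at B3LYP-D3(BJ)/def2-SVP, usually to within 1.8 kcal/mol, that span's farthest reach from its median; the margin is on the shift between the two levels alone, not on how accurate either level is. On this step: -82.3 kcal/mol less 8.8 kcal/mol gives -91.1 kcal/mol, where B3LYP-D3(BJ)/def2-SVP gives -90.6 kcal/mol, 0.5 kcal/mol away, inside the margin.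

How often such an estimate holds was counted on some computed cases of the class; for further cases it may hold less often.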